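Start with what is drawn for the tert-butoxy member: `CC(C)(C)O[C:8](=[CH2:5])[CH2:2][Se@@:6](C)=[O:7]>>CC(C)(C)O[C:8]([CH2:5][O:7][Se:6]C)=[CH2:2]`. Se6 carries a methyl group and the oxygen O7, and it is tied to the methylene carbon C2. C2 sits on C8, and C8 carries the double bond to the methylene end C5. The tert-butoxy group hangs on C8 through its oxygen. The other member, `[CH2:5]=[C:8]([CH2:2][Se@:6](C)=[O:7])c1ccc(Cl)cc1`, has the same skeleton with a 4-chlorophenyl group on C8 in its place.

That one change sits on the middle carbon, bonded to both C2 and C5, the two atoms where a bond to a heteroatom is made or lost. In the step, C5-O7 forms and C2-Se6 breaks. C8-C2 rises to a double bond, and C5-C8 and Se6-O7 each drop to a single bond. The reacting atoms form a ring of five atoms at the transition state.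

From these structures the forecaster reasoned that the three-carbon unit would carry some positive charge at the transition state. It expected the tert-butoxy oxygen to feed electrons into that unit and to ease the closing of C5-O7. The forecaster judged that the 4-chlorophenyl group would offer little help at the transition state. The forecaster concluded that the tert-butoxy member would have the lower barrier, and it guessed a figure for the gap.

For all that comes next, the level is ωB97M-V/def2-TZVP//B3LYP-D3(BJ)/def2-SVP in the gas phase and the energies are given in electronic energy, unless something else is named; a barrier is counted from the reactant at its lowest located minimum. The blind forecast that the tert-butoxy member would have the lower barrier does not hold: the barrier in electronic energy above the reactant at its lowest located minimum at ωB97M-V/def2-TZVP//B3LYP-D3(BJ)/def2-SVP in the gas phase for the tert-butoxy member, 23.6 kcal/mol, is higher than that for the 4-chlorophenyl member, 17.7 kcal/mol. Now the size of the gap. The blind forecast of 2.0 kcal/mol for the gap by which the tert-butoxy member would lie below the other, both barriers taken in electronic energy above the reactant at its lowest located minimum at ωB97M-V/def2-TZVP//B3LYP-D3(BJ)/def2-SVP in the gas phase, came out 7.9 kcal/mol too large. Set side by side, the barrier in electronic energy above the reactant at its lowest located minimum at ωB97M-V/def2-TZVP//B3LYP-D3(BJ)/def2-SVP in the gas phase of the 4-chlorophenyl member lies 5.9 kcal/mol below that of the tert-butoxy member.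

Now the two transition states, one bond at a time, beginning with the new bond at C5. C5-O7 at the transition state of the 4-chlorophenyl member, 2.10 Å, is shorter than that bond at the transition state of the tert-butoxy member, 2.16 Å. By bond order is meant the Wiberg bond order in the IAO basis, at B3LYP-D3(BJ)/def2-SVP. The share of its change in bond order that C5-O7 has made at the transition state of the tert-butoxy member, 31%, and that at the transition state of the 4-chlorophenyl member, 33%, are about the same.

The bond being lost at selenium comes next. C2-Se6 has made 51% of its change in bond order at the transition state of the tert-butoxy member, and C2-Se6 has made 46% of its change in bond order at the transition state of the 4-chlorophenyl member. At the transition state of the tert-butoxy member, C2-Se6 is further along than C5-O7. As for the place of each saddle point on the path, the transition state of the tert-butoxy member is central, and the transition state of the 4-chlorophenyl member is early.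

The step ends at `[CH2:2]=[C:8]([CH2:5][O:7][Se:6]C)OC(C)(C)C` and `[CH2:2]=[C:8]([CH2:5][O:7][Se:6]C)c1ccc(Cl)cc1`, with O7 now on C5 and still on Se6. For the two ends of the step, the reaction energy in electronic energy between the separate, relaxed molecules of the two sides at ωB97M-V/def2-TZVP//B3LYP-D3(BJ)/def2-SVP in the gas phase for the tert-butoxy member, -12.8 kcal/mol, and that for the 4-chlorophenyl member, -13.7 kcal/mol, are about the same. For a second look at the two barriers, the barrier in electronic energy above the reactant at its lowest located minimum at B3LYP-D3(BJ)/def2-SVP in the gas phase for the 4-chlorophenyl member, 10.9 kcal/mol, is lower than that for the tert-butoxy member, 13.4 kcal/mol.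

Back at the saddle points, one distance remains to be read. C2-Se6 at the transition state of the 4-chlorophenyl member, 2.46 Å, is shorter than that bond at the transition state of the tert-butoxy member, 2.56 Å. Does the C2-Se6 distance at the transition state go along with the barrier here?

In this pair the lower barrier in electronic energy above the reactant at its lowest located minimum at ωB97M-V/def2-TZVP//B3LYP-D3(BJ)/def2-SVP in the gas phase goes with the shorter C2-Se6 distance at the transition state.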